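`FC(F)C[C:6](CC(F)F)=[S:4].C1CC1[C:9](=[O:8])[O:2][OH:10]`

The thiocarbonyl carbon C6 carries two identical chains: each starts with a methylene group next to C6 and ends in a carbon bearing two fluorine atoms. Sulfur S4 is bonded to C6 and to nothing else. On the partner, C9 bears a cyclopropyl ring of three carbons, the carbonyl oxygen O8 and the oxygen O2, and O2 is joined to O10, the terminal oxygen that holds H10. The reaction as drawn is `FC(F)C[C:6](CC(F)F)=[S:4].C1CC1[C:9](=[O:8])[O:2][OH:10]>>FC(F)C[C:6](CC(F)F)=[S:4]=[O:10].C1CC1[C:9]([OH:8])=[O:2]`. As drawn, from left to right, this step is an oxidation of a thiocarbonyl compound at sulfur to a sulfine (a thiocarbonyl oxide) by a peracid.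

Reading one side against the other, S4-O10 forms and H10-O8 forms, while O10-H10 breaks and O10-O2 breaks. O10 thus passes to sulfur, and H10 passes to O8. In the same step, C9-O8 drops to a single bond and O2-C9 rises to a double bond, and the cyclopropyl ring stays in place on C9.

The saddle point of this step and the minima on both sides were optimised at B3LYP-D3(BJ)/def2-SVP, and every other level here is a single point on those geometries. Here the level is B3LYP-D3(BJ)/def2-SVP in the gas phase, energies are told in electronic energy and a barrier is measured from the separated molecules, save where something else is named. What happens to the barrier on going from the geometry's own level to each of the others? How high is the barrier at each level? And how much energy separates the two sides?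

The first single point shares its basis set with the geometry's level, and from B3LYP-D3(BJ)/def2-SVP to PBE0-D3(BJ)/def2-SVP//B3LYP-D3(BJ)/def2-SVP the barrier, counted from the separated molecules, rises by 4.5 kcal/mol; both barriers are in electronic energy in the gas phase. Next in line, from B3LYP-D3(BJ)/def2-SVP to ωB97X-D/6-311+G(d,p)//B3LYP-D3(BJ)/def2-SVP the barrier, counted from the separated molecules, rises by 10.9 kcal/mol; both barriers are in electronic energy in the gas phase. Three levels remain, all with one functional and each with its own basis set. For the first of them, from B3LYP-D3(BJ)/def2-SVP to M06-2X/6-31G(d)//B3LYP-D3(BJ)/def2-SVP the barrier, counted from the separated molecules, rises by 14.4 kcal/mol; both barriers are in electronic energy in the gas phase. For the second, from B3LYP-D3(BJ)/def2-SVP to M06-2X/6-311+G(d,p)//B3LYP-D3(BJ)/def2-SVP the barrier, counted from the separated molecules, rises by 14.6 kcal/mol; both barriers are in electronic energy in the gas phase. For the third, from B3LYP-D3(BJ)/def2-SVP to M06-2X/def2-TZVP//B3LYP-D3(BJ)/def2-SVP the barrier, counted from the separated molecules, rises by 16.6 kcal/mol; both barriers are in electronic energy in the gas phase.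

Now the barriers themselves, in the same sequence. The calculation begins from a 4.0 kcal/mol barrier at B3LYP-D3(BJ)/def2-SVP in the gas phase, in electronic energy, above the separated molecules. The first single point brings an 8.5 kcal/mol barrier at PBE0-D3(BJ)/def2-SVP//B3LYP-D3(BJ)/def2-SVP in the gas phase, in electronic energy, above the separated molecules. Next stands a 14.9 kcal/mol barrier at ωB97X-D/6-311+G(d,p)//B3LYP-D3(BJ)/def2-SVP in the gas phase, in electronic energy, above the separated molecules. The series of three basis sets opens with an 18.4 kcal/mol barrier at M06-2X/6-31G(d)//B3LYP-D3(BJ)/def2-SVP in the gas phase, in electronic energy, above the separated molecules. It continues with an 18.6 kcal/mol barrier at M06-2X/6-311+G(d,p)//B3LYP-D3(BJ)/def2-SVP in the gas phase, in electronic energy, above the separated molecules. It closes with a 20.6 kcal/mol barrier at M06-2X/def2-TZVP//B3LYP-D3(BJ)/def2-SVP in the gas phase, in electronic energy, above the separated molecules.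

The two sides of the step remain, in the same sequence of levels. The calculation starts here from a -40.3 kcal/mol reaction energy at B3LYP-D3(BJ)/def2-SVP in the gas phase, in electronic energy, between the separate, relaxed molecules of the two sides. The first single point brings a -41.6 kcal/mol reaction energy at PBE0-D3(BJ)/def2-SVP//B3LYP-D3(BJ)/def2-SVP in the gas phase, in electronic energy, between the separate, relaxed molecules of the two sides. Next stands a -42.5 kcal/mol reaction energy at ωB97X-D/6-311+G(d,p)//B3LYP-D3(BJ)/def2-SVP in the gas phase, in electronic energy, between the separate, relaxed molecules of the two sides. The three basis sets then give a -37.6 kcal/mol reaction energy at M06-2X/6-31G(d)//B3LYP-D3(BJ)/def2-SVP in the gas phase, in electronic energy, between the separate, relaxed molecules of the two sides. After it comes a -41.1 kcal/mol reaction energy at M06-2X/6-311+G(d,p)//B3LYP-D3(BJ)/def2-SVP in the gas phase, in electronic energy, between the separate, relaxed molecules of the two sides. The series ends with a -51.8 kcal/mol reaction energy at M06-2X/def2-TZVP//B3LYP-D3(BJ)/def2-SVP in the gas phase, in electronic energy, between the separate, relaxed molecules of the two sides. Outside that comparison, ωB97M-V/def2-TZVP, which benchmarks usually find more accurate, gives this step a barrier of 17.3 kcal/mol and a reaction energy of -51.8 kcal/mol on the same geometries.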